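Look at what is drawn in front of you: `Br[c:5]1o[cH:9][cH:1][cH:2]1.CCC(=O)/[CH:7]=[CH:3]\C>>CCC(=O)[C@H:7]1[C@:5]2(Br)O[C@@H:9]([CH:1]=[CH:2]2)[C@H:3]1C`. Which groups sit on the reacting atoms? C5 carries the bromine and is bonded to the ring oxygen and to C2, while C9 carries a hydrogen and is bonded to that same oxygen and to C1. In the second molecule, C7 carries the propanoyl group, C3 carries a methyl group, and the two share a double bond. What must change? Two new bonds are needed: C5-C7 forms and C9-C3 forms. C7-C3 drops to a single bond, and C2-C1 rises to a double bond.

As drawn, from left to right, this step is a Diels-Alder reaction.

Where do the energies come from? The saddle point and the minima on both sides were optimised at B3LYP-D3(BJ)/def2-SVP, and every other level you meet in this case is a single point on those geometries. At the saddle point the reacting atoms form a ring of six atoms, and the shape is endo, with the propanoyl carbonyl group s-cis to the C7-C3 double bond. Two questions are open for you: how high is the barrier at each level, and how far does each number differ from the one at the level of the optimisation? Unless something else is named, an energy here is an electronic energy at B3LYP-D3(BJ)/def2-SVP in the gas phase and a barrier is counted from the separated molecules.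

What does the saddle point cost? The optimisation itself leaves you with a 14.0 kcal/mol barrier above the separated molecules, in electronic energy at B3LYP-D3(BJ)/def2-SVP in the gas phase. Now take the single points. The opening one gives a 24.9 kcal/mol barrier above the separated molecules, in electronic energy at B3LYP/6-31G(d)//B3LYP-D3(BJ)/def2-SVP in the gas phase. The next comes to a 17.7 kcal/mol barrier above the separated molecules, in electronic energy at B3LYP-D3(BJ)/def2-TZVP//B3LYP-D3(BJ)/def2-SVP in the gas phase. The remaining one brings an 11.0 kcal/mol barrier above the separated molecules, in electronic energy at PBE0-D3(BJ)/def2-SVP//B3LYP-D3(BJ)/def2-SVP in the gas phase.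

And the two ends of the path? From the optimised minima you get a -10.8 kcal/mol reaction energy between the separate, relaxed molecules of the two sides, in electronic energy at B3LYP-D3(BJ)/def2-SVP in the gas phase. The single points, in the same order, open with a -1.8 kcal/mol reaction energy between the separate, relaxed molecules of the two sides, in electronic energy at B3LYP/6-31G(d)//B3LYP-D3(BJ)/def2-SVP in the gas phase. Then you read a -6.1 kcal/mol reaction energy between the separate, relaxed molecules of the two sides, in electronic energy at B3LYP-D3(BJ)/def2-TZVP//B3LYP-D3(BJ)/def2-SVP in the gas phase. The series closes with a -19.0 kcal/mol reaction energy between the separate, relaxed molecules of the two sides, in electronic energy at PBE0-D3(BJ)/def2-SVP//B3LYP-D3(BJ)/def2-SVP in the gas phase.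

Now go back to the barriers and put each single point beside the optimisation's own number, keeping the same order. Set against B3LYP-D3(BJ)/def2-SVP, B3LYP/6-31G(d)//B3LYP-D3(BJ)/def2-SVP raises the barrier, counted from the separated molecules, by 10.9 kcal/mol; both barriers are in electronic energy in the gas phase. Next, set against B3LYP-D3(BJ)/def2-SVP, B3LYP-D3(BJ)/def2-TZVP//B3LYP-D3(BJ)/def2-SVP raises the barrier, counted from the separated molecules, by 3.7 kcal/mol; both barriers are in electronic energy in the gas phase. Finally, set against B3LYP-D3(BJ)/def2-SVP, PBE0-D3(BJ)/def2-SVP//B3LYP-D3(BJ)/def2-SVP lowers the barrier, counted from the separated molecules, by 3.0 kcal/mol; both barriers are in electronic energy in the gas phase. Outside that comparison, for steps of this kind the more reliable ωB97M-V/def2-TZVP puts the reaction energy about 10 kcal/mol lower than B3LYP-D3(BJ)/def2-TZVP does, which would make it about -16 kcal/mol for this step. ωB97M-V/def2-TZVP also gives this step a barrier of 18.2 kcal/mol.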